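`C[C@@H:8]1[CH:5]=[C:1](C(F)(F)F)[CH2:4][O:7][C:3]1=O>>C/[CH:8]=[CH:5]\[C:1](C(F)(F)F)=[CH2:4].O=[C:3]=[O:7]`

`C[Si](C)(C)[C:1]1=[CH:5][C@H:8](C)[C:3](=O)[O:7][CH2:4]1>>C[Si](C)(C)[C:1](/[CH:5]=[CH:8]\C)=[CH2:4].O=[C:3]=[O:7]`

Each of the two reactions drawn here, read from left to right, is a retro-hetero-Diels-Alder loss of carbon dioxide from a 3,6-dihydro-2-pyranone to a diene.

Both the trifluoromethyl member and the trimethylsilyl member start from the same kind of six-membered ring, a cyclic ester with one ring oxygen and one carbon-carbon double bond. Going round the ring, C3 is the carbonyl carbon and is joined to the ring oxygen O7. O7 is joined to the methylene carbon C4, and C4 is joined to C1. C1 is double-bonded to C5, and C5 is joined to C8, which carries a methyl group and a hydrogen. C8 closes the ring back to C3. In each reaction C8-C3 breaks and C4-O7 breaks. C8-C5 rises to a double bond, C1-C4 rises to a double bond, O7-C3 rises to a double bond, and C5-C1 drops to a single bond. The one group that differs is the substituent on C1: a trifluoromethyl group in one member, a trimethylsilyl group in the other. C1 belongs to the ring double bond, keeps all its neighbours, and stands next to C4, one end of a bond that breaks. The products are carbon dioxide, built from C3, O7 and the carbonyl oxygen, and a diene with the carbon chain C4, C1, C5, C8, where C1 still bears its group and C8 its methyl group.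

One set of geometries, from B3LYP-D3(BJ)/def2-SVP, serves both levels; for either member a barrier is the height above the reactant at its lowest located minimum; the barriers are given in electronic energy, in the gas phase; gaps of 1.0 kcal/mol or less are left uncalled.

At B3LYP-D3(BJ)/def2-SVP the calculation gives 47.0 kcal/mol for the trifluoromethyl member and 45.1 kcal/mol for the trimethylsilyl member: the trimethylsilyl member has the lower barrier, by 1.9 kcal/mol.

The barriers at ωB97M-V/def2-TZVP are 52.5 kcal/mol for the trifluoromethyl member and 51.3 kcal/mol for the trimethylsilyl member; the trimethylsilyl member's is the lower by 1.2 kcal/mol.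

Set against B3LYP-D3(BJ)/def2-SVP, ωB97M-V/def2-TZVP moves the trifluoromethyl member's barrier by +5.5 kcal/mol and the trimethylsilyl member's by +6.2 kcal/mol; with its sign, as the trimethylsilyl member's barrier less the trifluoromethyl member's, the gap reads -1.9 kcal/mol and then -1.2 kcal/mol: a move of 0.7 kcal/mol.

With 387 pairs of 306 reactions of this class counted, the same change of level moves a barrier by 5.7 kcal/mol in the median and a pair's gap by 0.6 kcal/mol, sizes without sign; eight of ten gaps move by 1.3 kcal/mol or less; 267 of the pairs have a gap that is called at B3LYP-D3(BJ)/def2-SVP: at ωB97M-V/def2-TZVP the order is kept in 226 of these, turned round in none and too close to call in 41; this pair is among those counted.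

As for a further pair of this class, carry the gap over from B3LYP-D3(BJ)/def2-SVP to ωB97M-V/def2-TZVP unchanged and allow 1.3 kcal/mol, which covers eight cases of ten; a single barrier is another matter: its median move, 5.7 kcal/mol, is at least twice the gap's, 0.6 kcal/mol; none of these numbers says how accurate either level is.

This pair's own move of the gap, 0.7 kcal/mol, lies within the 1.3 kcal/mol that covers eight cases of ten; the order of the two holds, with the trimethylsilyl member the lower at B3LYP-D3(BJ)/def2-SVP as at ωB97M-V/def2-TZVP.

How often such an estimate holds was counted on some computed cases of the class; for further cases it may hold less often.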